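`O=[C:5](O)[N:6](O)C[C:7](=O)[OH:2]`

N6-C7, C5-O2, C7-O2 and N6-C5 are the bonds at stake in `O=[C:5](O)[N:6](O)C[C:7](=O)[OH:2]>>O=[C:7]1C[N:6]1O.O=[C:5](O)[OH:2]`. A carbon-nitrogen bond forms, a carbon-oxygen bond forms, a carbon-nitrogen bond breaks and a carbon-oxygen bond breaks: this pattern the step shares with the other members of its class, steps that start from one molecule, all from two public data sets, all recomputed at one level. Of a structure only the changing bonds, and which of them have an atom in common, decide on membership; 9 non-hydrogen atoms is the largest member's size.

What does the one starting molecule hold? N6 bears three groups: a hydroxyl group, the carbon C5, and a methylene carbon that links it to C7. C5 carries a carbonyl oxygen and a hydroxyl group, which makes that end a carbamic acid. C7 is the carbon of a carboxylic acid group, with a carbonyl oxygen and the hydroxyl oxygen O2.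

Which partners change? C5 and C7 exchange N6 and O2. C7-O2 breaks and C5-O2 forms; N6-C5 breaks and N6-C7 forms.

Where do these atoms stand at the saddle point? N6, C5, O2 and C7 form there a ring of four atoms.

What comes out? Two molecules. One is a three-membered ring of N6, the methylene carbon and C7, a lactam in which C7 is the ring carbonyl carbon. The other is carbonic acid, in which C5 bears three oxygens, O2 among them.

One level throughout, B3LYP-D3(BJ)/def2-SVP, gas phase, geometries and harmonic frequencies included; in this class one molecule passes through the saddle point; each barrier is taken from the minimum at the reactant end of the path. At absolute zero the vibrations still hold energy, the zero-point energy; its change up to the saddle point corrects the electronic barrier. This step's barrier: 83.7 kcal/mol in electronic energy, 81.1 kcal/mol with zero-point energy; the correction is -2.6 kcal/mol. In the 104 steps counted for this class the median correction is -4.0 kcal/mol, four in five from -4.6 kcal/mol to -2.8 kcal/mol; this step's correction lies over that range. With only the electronic barrier of a further step in hand: take off 4.0 kcal/mol, keep 1.2 kcal/mol as margin; at least four of five counted steps lay inside. Checked on this step itself: 79.7 kcal/mol from the rule, 81.1 kcal/mol from the calculation, a distance of 1.4 kcal/mol, outside the margin.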